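The bonds to be made and broken can be read from the drawing `Cl[C:1]#[N+:3][O-:8].c1ccc([C:7](c2ccccc2)=[S:6])cc1>>Cl[C:1]1=[N:3][O:8][C:7](c2ccccc2)(c2ccccc2)[S:6]1`. Two bonds form: C1-S6 and O8-C7. S6-C7 drops to a single bond. C1-N3 is drawn triple on the left and double on the right. O8-N3 is drawn single on both sides, while the formal charges on N3 and O8 are gone from the product. No bond is drawn as broken outright.

As drawn, from left to right, this step is a 1,3-dipolar cycloaddition of a nitrile oxide to a thiocarbonyl group.

Partner A is `[O-:8][N+:3]#[C:1]Cl`, which bears C1, N3 and O8, and partner B is `[S:6]=[C:7](c1ccccc1)c1ccccc1`, which bears S6 and C7. Chlorine sits on C1, and two phenyl rings sit on C7. The product is a ring of five atoms, with C1 and C7 joined through S6 on one side and through N3 and O8 on the other.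

Does the path stop at an intermediate on the way to that ring? The path runs in one stage.

How long are the new bonds at the saddle point of this path? The optimised structure has C1-S6 at 2.42 Å and O8-C7 at 2.76 Å at the transition state. At the end of the path, the ring has C1-S6 at 1.76 Å at the product end of the path and O8-C7 at 1.43 Å. The saddle point has a single imaginary frequency of 241i cm-1. What moves in that mode? Of the stretching of the two forming bonds in the imaginary mode, C1-S6 makes up 74%.

By bond order is meant the Wiberg bond order in the IAO basis, by charge the IAO charge, at B3LYP-D3(BJ)/def2-SVP. How far has each new bond come, and which one moves ahead? C1-S6 stands at 26% of its change in bond order at the transition state, and O8-C7 stands at 10% of its change in bond order. Along the path O8-C7 lags behind C1-S6.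

What of the bonds inside the two partners? At this point the calculation has a bond order of 2.07 for C1-N3 at the transition state, a bond order of 1.55 for S6-C7 and a bond order of 1.41 for O8-N3.

Where between the two ends does the saddle point lie? The two forming bonds have made 18% of their change in bond order on average, and the saddle point is early.

Which partner gives electrons as the two molecules meet? Partner B has given up 0.09 e of charge at the transition state, and partner A has taken up 0.09 e of charge at the transition state. Among the frontier orbitals, the gap from the HOMO of partner A to the LUMO of partner B at B3LYP-D3(BJ)/def2-SVP, 4.6 eV, is smaller than the gap from the HOMO of partner B to the LUMO of partner A at B3LYP-D3(BJ)/def2-SVP, 5.4 eV.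

How high is the climb, and where does the step end? Unless something else is named, an energy here is an electronic energy at ωB97M-V/def2-TZVP on geometries from B3LYP-D3(BJ)/def2-SVP in the gas phase and a barrier is counted from the complex of the two partners. The calculation gives a 9.6 kcal/mol barrier in electronic energy above the complex of the two partners at ωB97M-V/def2-TZVP//B3LYP-D3(BJ)/def2-SVP in the gas phase. The finished ring stands at the close of the step, with a reaction energy that comes to -45.0 kcal/mol in electronic energy between the minima at the two ends of the path at ωB97M-V/def2-TZVP//B3LYP-D3(BJ)/def2-SVP in the gas phase.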